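`C[S@:9]([CH2:8][C:3](Cl)=[CH2:6])=[N:2]C(=O)c1ccoc1`

C6-N2 has to form and C8-S9 has to break; those are the two bonds that the drawing demands, and each deserves checking. Here is the step as drawn: `C[S@:9]([CH2:8][C:3](Cl)=[CH2:6])=[N:2]C(=O)c1ccoc1>>C[S:9][N:2](C(=O)c1ccoc1)[CH2:6][C:3](Cl)=[CH2:8]`. The step drawn here, read from left to right, is a [2,3] rearrangement of an allyl sulfilimine to an N-allyl sulfenamide.

Take nothing from the name; read the atoms. On the left, S9 carries a methyl group, the methylene carbon C8 and N2, and N2 carries the acyl group with the furan ring. C8 is joined to C3, C3 bears the chlorine, and C3 is doubly bonded to the methylene end C6. On the right, N2 carries S9, C6 and the same acyl group, while S9 keeps its methyl group and N2. The chlorine stays on C3. So C3-C8 rises to a double bond, and C6-C3 drops to a single bond, as does S9-N2. The three-carbon unit is thus attached to N2 through C6. The furan ring and the carbonyl group appear unchanged on both sides.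

The drawing stops at the atoms; energies and the sequence of events need a calculation, and its terms come next. What follows is electronic energy at B3LYP-D3(BJ)/def2-SVP in the gas phase, with each barrier counted from the minimum at the reactant end of the path, wherever nothing else is named. By bond order is meant the Wiberg bond order in the IAO basis, by charge the IAO charge.

How far apart do C6 and N2 stand at the opening of the stretch in which the bonds change, and what does C8-S9 look like there? 3% into the stretch of the path in which the bonds change, the electronic energy at B3LYP-D3(BJ)/def2-SVP in the gas phase stands at 4.0 kcal/mol above the minimum at the reactant end of the path; C6-N2 is 2.78 Å long (bond order 0.04), C8-S9 is 1.96 Å long (0.76).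

Where does the transition state lie? 45% of the stretch of the path in which the bonds change lies before the transition state. How far have C6-N2 and C8-S9 moved by then? At the transition state the two forming and breaking bonds stand, on average, at 39% of their change in bond order; under 40% counts as early and over 60% as late, so it is early; the per cent of the stretch measures something else, the place on the way. Which of the two has come further at that saddle point? At the transition state, C6-N2 is less advanced than C8-S9.

How high does the climb go? The calculation gives a barrier of 10.2 kcal/mol in electronic energy above the minimum at the reactant end of the path at B3LYP-D3(BJ)/def2-SVP in the gas phase. Right beside it stands a barrier of 21.1 kcal/mol in electronic energy above the minimum at the reactant end of the path at ωB97M-V/def2-TZVP//B3LYP-D3(BJ)/def2-SVP in the gas phase.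

Do C6-N2 and C8-S9 change together, or does one run ahead of the other? Along the path C6-N2 lags behind C8-S9. Along the path the bonds change in one stage. By what point has each of the two bonds made half of its change? C8-S9 has made half of its change by 44% of the stretch of the path in which the bonds change, and C6-N2 has made half of its change by 63% of that stretch.

What remains of C8-S9 beyond the crest, and how long is C6-N2 there? 97% into the stretch of the path in which the bonds change, the electronic energy at B3LYP-D3(BJ)/def2-SVP in the gas phase stands at 12.0 kcal/mol below the minimum at the reactant end of the path; C6-N2 is 1.53 Å long (bond order 0.92), C8-S9 is 2.84 Å long (0.05). From the point at 97% of that stretch the energy has 14.2 kcal/mol yet to fall to the minimum at the product end of the path. The step has a reaction energy of -26.2 kcal/mol in electronic energy between the minima at the two ends of the path at B3LYP-D3(BJ)/def2-SVP in the gas phase. The def2-SVP basis is too small for the bonds of oxidised sulfur. With the geometries unchanged, a better level, ωB97M-V/def2-TZVP, gives this step a reaction energy of -20.1 kcal/mol.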